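I begin with what the forecaster could see. It could see the structures and the bonds that change. It could see no number from the calculation. So I write the step down and read it as it did.

`o1c2[c:7](cccc2cc(-c2ccc(Br)cc2)c1=O)[O-:9].c1(F)ccc(cc1)[CH2:5][Br:6]>>Fc1ccc(cc1)[CH2:5][O:9][c:7]1cccc2cc(c(=O)oc21)-c1ccc(cc1)Br.[Br-:6]`

In kind, the step is a substitution of halide by an aryloxide.

I read the left side. The substrate is the anion, and its O9 is bonded to C7 on the fused ring system. The fluorobenzyl bromide is its partner, and its C5 is bonded to Br6 and to the fluorinated ring. I read the right side. O9-C5 forms and C5-Br6 breaks. Bromide stands alone as the second product.

Now the barrier, with only the structures in hand. The forecaster reasoned that the charge on O9 spreads into the fused ring and the ring carbonyl, but it was mistaken about the carbonyl, which the charge cannot reach by resonance because O9 is meta to the carbon that bears the lactone's alkene. It expected O9 to be less basic than the oxygen of simple phenoxide. That should raise the barrier somewhat. The forecaster argued that the benzylic carbon is open to attack. The adjacent ring should help the transition state through overlap with both changing bonds. Bromide should be an excellent leaving group. The forecaster concluded with one figure for the barrier.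

Next, the lengths. The forecaster reasoned that a carbon-oxygen bond replaces a weaker carbon-bromine bond. It expected a step that releases energy. The transition state should therefore be somewhat early to central. C5-Br6 should stretch from its reactant value, and O9-C5 should stay long beside the product ether.

I turn to the calculation.

The origin of both energies and geometries is OrbMol v2, a neural network potential. I fix one thing here: barriers start from the complex of the two partners, in gas-phase free energy (low modes treated after Grimme, at 298 K and 1 atm), if nothing else is said.

I take the energy now. For this step the computation shows a 13.6 kcal/mol barrier. The blind guess of 12.0 kcal/mol for the barrier ended up 1.6 kcal/mol too low. The barrier is that of one starting conformer.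

Then the bonding. Wiberg bond orders and charges are from GFN2-xTB. I note three bonds, and the calculation finds an O9-C5 bond order of 0.27 in the transition state, a C5-Br6 bond order of 0.49 and a C7-O9 bond order of 1.34.

I check the two partners. The substrate has given up charge at the transition state, and the fluorobenzyl bromide has taken up charge at the transition state.

I take C5-Br6 now. The optimised structures have a C5-Br6 distance of 1.98 Å at the start of the path and C5-Br6 at 2.47 Å at the saddle point. The forecast of 2.38 Å for C5-Br6 proved 0.09 Å too short.

One bond remains, O9-C5. Computed values are O9-C5 at 1.44 Å at the product end and O9-C5 at 2.07 Å in the transition structure. The guess of 2.02 Å for O9-C5 ended up 0.05 Å too short. The potential approximates ωB97M-V/def2-TZVPD.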